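`C[N-:7][N+:2]#[C:1]C(F)(F)F.CO[C:9]#[CH:6]>>CO[c:9]1[c:1](C(F)(F)F)[n:2][n:7](C)[cH:6]1`

`C[N-:7][N+:2]#[C:1]c1ccc(F)cc1.CO[C:9]#[CH:6]>>CO[c:9]1[c:1](-c2ccc(F)cc2)[n:2][n:7](C)[cH:6]1`

Each of the two reactions drawn here, read from left to right, is a 1,3-dipolar cycloaddition of a nitrile imine to an alkyne.

The one change between the two drawings is the group on C1: the trifluoromethyl member carries a trifluoromethyl group there, the 4-fluorophenyl member a 4-fluorophenyl group, attached through a ring carbon, with the fluorine on the ring carbon opposite. Every other atom is drawn alike in both. The nitrile imine is a chain of three atoms, C1, N2 and N7: N2 carries the formal positive charge and is triple-bonded to C1, and N7 carries the formal negative charge and a methyl group. The alkyne partner is the same molecule in both reactions, a triple bond C9-C6 with a methoxy group on C9 and a hydrogen on C6. Two bonds form, C1-C9 and N7-C6, and these close a ring through C1, N2, N7, C6 and C9. No sigma bond breaks: C1-N2 and C9-C6 are triple in the reactants and double in a Kekulé drawing of the product. The changed group stands directly on C1, an atom that takes on a new bond, and it stays there in the product. Each product is a pyrazole: methyl on N7, hydrogen on C6, methoxy on C9, N2 bare, and on C1 the member's own group.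

One set of geometries, from B3LYP-D3(BJ)/def2-SVP, serves both kinds of energy, and the harmonic frequencies come from there too; the two barriers have one kind of zero: the separated molecules; every barrier below is computed at B3LYP-D3(BJ)/def2-SVP in the gas phase; which barrier is the lower is said only for gaps over 1.0 kcal/mol; a free energy here means 298.15 K and an ideal gas at 1 atm for every molecule; the free energy, unlike the electronic energy, counts that two separate molecules give up free motion to reach one saddle point.

In electronic energy the calculation gives 4.9 kcal/mol for the trifluoromethyl member and 3.1 kcal/mol for the 4-fluorophenyl member: the 4-fluorophenyl member has the lower one, by 1.8 kcal/mol.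

The trifluoromethyl member comes to a barrier of 18.1 kcal/mol in free energy, the 4-fluorophenyl member to one of 16.1 kcal/mol; the 4-fluorophenyl member's is the lower by 2.0 kcal/mol.

The trifluoromethyl member's barrier moves by +13.2 kcal/mol from electronic energy to free energy, the 4-fluorophenyl member's by +13.0 kcal/mol; the gap, the 4-fluorophenyl member's barrier less the trifluoromethyl member's, goes from -1.8 kcal/mol to -2.0 kcal/mol: a move of 0.2 kcal/mol.

Over 35 counted pairs, made of 56 reactions of this class, a gap moves by 0.4 kcal/mol in the median where a barrier moves by 12.4 kcal/mol (sizes alone), and by 0.8 kcal/mol or less in eight pairs of ten; 20 of the pairs have a gap that is called in electronic energy: in free energy the order is kept in 14 of these, turned round in none and too close to call in 6; the count holds this pair too.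

Turning to a further pair of the class, what the gap is in electronic energy serves as the estimate in free energy, and 0.8 kcal/mol is what eight of ten keep within; a single barrier is another matter: its median move, 12.4 kcal/mol, is at least twice the gap's, 0.4 kcal/mol; these numbers leave aside how near the harmonic treatment comes to the truth.

The gap of this pair moves by 0.2 kcal/mol, which lies within the 0.8 kcal/mol of eight in ten; the pair's order holds: the 4-fluorophenyl member has the lower barrier in electronic energy and in free energy.

How often such an estimate holds was counted on some computed cases of the class; for further cases it may hold less often.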